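Which bonds change in `COC(=O)[C:1]1=[CH:8][CH:3]=[C:13](C)[CH2:12][CH2:4]1.[CH2:7]=[CH2:10]>>COC(=O)[c:1]1[cH:8][cH:3][c:13](C)[cH:12][cH:4]1.[CH3:7][CH3:10]`, and what barrier does the calculation give for this step? The bonds H12-C7 and H4-C10 have to be made, and the bonds H12-C12 and C4-H4 have to be broken: H12 passes from C12 to C7, and H4 passes from C4 to C10. As drawn, from left to right, this step is a transfer of two hydrogens from a dihydroarene to an alkene, drawn as one step. The ring of `COC(=O)[C:1]1=[CH:8][CH:3]=[C:13](C)[CH2:12][CH2:4]1` has six carbons. Its two double bonds are C1-C8 and C3-C13, and the single bond C8-C3 joins them. C1 carries the methyl ester group, C13 carries a methyl group, and C8 and C3 each bear one hydrogen. C12 and C4 are neighbouring methylene carbons: C12 is bonded to C13 and C4 to C1, and each bears one further hydrogen beside the one it gives up. The other molecule, ethylene, `[CH2:7]=[CH2:10]`, has the double bond C7-C10 with two hydrogens on each carbon. New in `COC(=O)[c:1]1[cH:8][cH:3][c:13](C)[cH:12][cH:4]1` is a benzene ring, in which C12 and C4 each bear one hydrogen. In ethane, `[CH3:7][CH3:10]`, C7-C10 drops to a single bond, and C7 and C10 each bear three hydrogens. Geometries from B3LYP-D3(BJ)/def2-SVP; on them electronic energies in the gas phase, barriers from the separated molecules. Between B3LYP-D3(BJ)/def2-SVP and ωB97M-V/def2-TZVP this step's barrier moves by +10.8 kcal/mol: from 22.7 kcal/mol to 33.5 kcal/mol. The moves of 50 steps computed alike in its class have the median +11.4 kcal/mol; eight of ten of those steps lie between +10.8 kcal/mol and +12.1 kcal/mol: this step lies at the lower edge of that span. The barrier at ωB97M-V/def2-TZVP of a next step computed alike is estimated by its barrier at B3LYP-D3(BJ)/def2-SVP with the class's median added, give or take 0.7 kcal/mol: no fewer than eight of ten counted steps lay within the allowance. This step's own barriers, 22.7 kcal/mol at B3LYP-D3(BJ)/def2-SVP and 33.5 kcal/mol at ωB97M-V/def2-TZVP, differ by 10.8 kcal/mol; the median puts the sum at 34.1 kcal/mol, a distance of 0.6 kcal/mol: within the allowance. This step is itself among the 50 steps counted.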